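In `N#Cc1cccc([C:4]#[N+:5][O-:1])c1.CCO[C:6]#[CH:9]>>CCO[c:6]1[c:4](-c2cccc(C#N)c2)[n:5][o:1][cH:9]1`, C4 bears a benzene ring with a cyano group at its meta position and is bonded to N5, which bears O1. N5 carries the formal positive charge and O1 the negative one. On the other partner, C6 bears an ethoxy group and is triply bonded to C9, which bears one hydrogen.

The step drawn here, read from left to right, is a 1,3-dipolar cycloaddition of a nitrile oxide to an alkyne.

What has to happen? Two new bonds form, C4-C6 and O1-C9, and a five-membered ring closes.

What would one foresee from these structures? The forecaster reasoned that the ethoxy oxygen would push electron density onto C9, so that C6 would be the electrophilic end of the alkyne. The forecaster thought of C4 as the electrophilic end of the nitrile oxide and of O1 as its nucleophilic end. Joining C4 to C6 and O1 to C9 would then pair like with like, and that mismatch should raise the barrier. The forecaster expected the meta cyano group to sharpen the mismatch. Turning pi bonds into two new bonds and a closed ring should make the step strongly downhill. Even so, the ethoxy group at this ring position should forgo some stabilization.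

How high is the barrier? Unless something else is named, an energy here is an electronic energy at ωB97M-V/def2-TZVP on geometries from B3LYP-D3(BJ)/def2-SVP in the gas phase and a barrier is counted from the separated molecules. In the calculation the step has a barrier of 15.0 kcal/mol in electronic energy above the separated molecules at ωB97M-V/def2-TZVP//B3LYP-D3(BJ)/def2-SVP in the gas phase. The blind forecast of 16.0 kcal/mol for the barrier in electronic energy above the separated molecules at ωB97M-V/def2-TZVP//B3LYP-D3(BJ)/def2-SVP in the gas phase came out 1.0 kcal/mol too high, which counts as a hit.

Does the starting point matter? The partners can also settle into a complex, and the same saddle point then carries a barrier of 21.5 kcal/mol in electronic energy above the complex of the two partners at ωB97M-V/def2-TZVP//B3LYP-D3(BJ)/def2-SVP in the gas phase. The gap between the two zeros can also be stated at the level of the geometries. Counted from the complex of the two partners the barrier in electronic energy at B3LYP-D3(BJ)/def2-SVP in the gas phase is 8.9 kcal/mol higher than counted from the separated molecules. One caution: in a basis of this size each partner borrows the other's basis functions once the two are close, which lowers the complex and the transition state by a few kcal/mol against the separated molecules (basis-set superposition).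

What do other levels make of the same saddle point? On the geometries optimised at B3LYP-D3(BJ)/def2-SVP, the saddle point's and those of the minima on both sides, the barrier in electronic energy above the separated molecules in the gas phase comes to 10.3 kcal/mol at B3LYP-D3(BJ)/def2-SVP, 13.4 kcal/mol at B3LYP-D3(BJ)/def2-TZVP, 10.8 kcal/mol at PBE0-D3(BJ)/def2-SVP, 16.0 kcal/mol at ωB97X-D/6-311+G(d,p) and 15.0 kcal/mol at ωB97M-V/def2-TZVP. Staying with one functional, with B3LYP-D3(BJ)/def2-SVP as the reference, B3LYP-D3(BJ)/def2-TZVP//B3LYP-D3(BJ)/def2-SVP gives a barrier, counted from the separated molecules, that is 3.1 kcal/mol higher, in electronic energy in the gas phase. With the basis set unchanged, with B3LYP-D3(BJ)/def2-SVP as the reference, PBE0-D3(BJ)/def2-SVP//B3LYP-D3(BJ)/def2-SVP moves the barrier, counted from the separated molecules, by no more than 0.5 kcal/mol, in electronic energy in the gas phase: the two values count as about the same. Changing functional and basis set at once, with B3LYP-D3(BJ)/def2-SVP as the reference, ωB97X-D/6-311+G(d,p)//B3LYP-D3(BJ)/def2-SVP gives a barrier, counted from the separated molecules, that is 5.7 kcal/mol higher, in electronic energy in the gas phase.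

Where does the step lead?

The path shows a reaction energy of -81.7 kcal/mol in electronic energy between the minima at the two ends of the path at ωB97M-V/def2-TZVP//B3LYP-D3(BJ)/def2-SVP in the gas phase. The path also shows a reaction energy of -76.6 kcal/mol in electronic energy between the minima at the two ends of the path at B3LYP-D3(BJ)/def2-SVP in the gas phase. The step has a reaction energy of -89.4 kcal/mol in electronic energy between the separate, relaxed molecules of the two sides at ωB97M-V/def2-TZVP//B3LYP-D3(BJ)/def2-SVP in the gas phase. The blind forecast of -62.0 kcal/mol for the reaction energy in electronic energy between the separate, relaxed molecules of the two sides at ωB97M-V/def2-TZVP//B3LYP-D3(BJ)/def2-SVP in the gas phase came out 27.4 kcal/mol too high.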